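What is the barrier of the step `C[c:2]1[n:6][n:4][cH:10][n:5][n:11]1.C[C:3]([N+](=O)[O-])=[CH2:1]>>C[C@@:2]12[N:6]=[N:4][C@@H:10]([N:5]=[N:11]1)[C@:3](C)([N+](=O)[O-])[CH2:1]2`, and how does its value depend on what is counted?

The left-hand molecule is a six-membered ring of four nitrogens and two carbons. One ring carbon, C2, carries a methyl group and stands between N6 and N11; the other, C10, carries a hydrogen and stands between N4 and N5. In the right-hand molecule, C3 carries a methyl group and a nitro group, and its double bond runs to C1, a methylene end. Two new bonds are drawn: C2-C1 forms and C10-C3 forms. C1-C3 drops to a single bond. The ring bonds C2-N6, C2-N11, N4-C10 and N5-C10 drop to single bonds, and N11-N5 and N6-N4 each rise to a double bond. The methyl groups and the nitro group stay on the carbons that carry them.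

As drawn, from left to right, this step is a Diels-Alder reaction of an azine with an alkene.

How high is the saddle point of this step above the separated molecules? How far does that height move with the kind of energy, with the level of theory and with the medium?

Energies are given in electronic energy at ωB97M-V/def2-TZVP//B3LYP-D3(BJ)/def2-SVP in the gas phase, unless something else is named, and a barrier is counted from the separated molecules. The calculation finds a barrier in electronic energy above the separated molecules at ωB97M-V/def2-TZVP//B3LYP-D3(BJ)/def2-SVP in the gas phase that comes to 16.7 kcal/mol.

Now the kinds of energy, one at a time. Zero-point energy comes in, and the step has a barrier in electronic energy with zero-point energy above the separated molecules at ωB97M-V/def2-TZVP//B3LYP-D3(BJ)/def2-SVP in the gas phase that comes to 18.4 kcal/mol. The enthalpy of activation is the heat content of the saddle point minus that of the separated molecules, with the zero-point energy and the thermal motion of the nuclei included on both sides. For this step the computed entry is a barrier in enthalpy above the separated molecules at ωB97M-V/def2-TZVP//B3LYP-D3(BJ)/def2-SVP in the gas phase that comes to 17.4 kcal/mol. Free energy brings a barrier in free energy (harmonic, 1 atm) above the separated molecules at ωB97M-V/def2-TZVP//B3LYP-D3(BJ)/def2-SVP in the gas phase that comes to 34.5 kcal/mol. A separate treatment of the low modes yields a barrier in free energy (low modes after Grimme, 1 atm) above the separated molecules at ωB97M-V/def2-TZVP//B3LYP-D3(BJ)/def2-SVP in the gas phase that comes to 33.5 kcal/mol. The standard state is the remaining choice, and on that footing the two free energies appear as a barrier in free energy (harmonic, 1 M) above the separated molecules at ωB97M-V/def2-TZVP//B3LYP-D3(BJ)/def2-SVP in the gas phase that comes to 32.6 kcal/mol and a barrier in free energy (low modes after Grimme, 1 M) above the separated molecules at ωB97M-V/def2-TZVP//B3LYP-D3(BJ)/def2-SVP in the gas phase that comes to 31.6 kcal/mol.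

The geometries can stay as they are while the level of theory changes. In the calculation, on the geometries optimised at B3LYP-D3(BJ)/def2-SVP, the saddle point's and those of the minima on both sides, the barrier in electronic energy above the separated molecules in the gas phase comes to 12.6 kcal/mol at B3LYP-D3(BJ)/def2-SVP, 16.5 kcal/mol at M06-2X/def2-TZVP, 12.6 kcal/mol at PBE0-D3(BJ)/def2-TZVP and 16.7 kcal/mol at ωB97M-V/def2-TZVP. Two of these entries can also be read as shifts against the geometry's own level. Set against B3LYP-D3(BJ)/def2-SVP, M06-2X/def2-TZVP//B3LYP-D3(BJ)/def2-SVP raises the barrier, counted from the separated molecules, by 3.9 kcal/mol, both in electronic energy in the gas phase. Set against B3LYP-D3(BJ)/def2-SVP, PBE0-D3(BJ)/def2-TZVP//B3LYP-D3(BJ)/def2-SVP moves the barrier, counted from the separated molecules, by 0.1 kcal/mol, which counts as about the same, both in electronic energy in the gas phase.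

The medium remains, with two continuum treatments for each of two solvents. Going from the gas phase to a conductor-like polarizable continuum model of acetonitrile at B3LYP-D3(BJ)/def2-SVP, in electronic energy, moves the barrier, counted from the separated molecules, by 0.3 kcal/mol, which counts as about the same, while going from the gas phase to the SMD (solvation model based on density) continuum model of acetonitrile at B3LYP-D3(BJ)/def2-SVP, in electronic energy, raises the barrier, counted from the separated molecules, by 1.6 kcal/mol. Going from the gas phase to a conductor-like polarizable continuum model of toluene at B3LYP-D3(BJ)/def2-SVP, in electronic energy, moves the barrier, counted from the separated molecules, by 0.3 kcal/mol, which counts as about the same, while going from the gas phase to the SMD (solvation model based on density) continuum model of toluene at B3LYP-D3(BJ)/def2-SVP, in electronic energy, raises the barrier, counted from the separated molecules, by 3.1 kcal/mol.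

Where does the step lead? The step shows a reaction energy of -13.2 kcal/mol in electronic energy between the minima at the two ends of the path at B3LYP-D3(BJ)/def2-SVP in the gas phase. The step has a reaction energy of -18.7 kcal/mol in electronic energy between the minima at the two ends of the path at ωB97M-V/def2-TZVP//B3LYP-D3(BJ)/def2-SVP in the gas phase.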